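`[CH:1]#[N+:3][NH-:7].Fc1cc(F)cc([C:8]#[CH:4])c1>>Fc1cc(F)cc(-[c:8]2[cH:1][n:3][nH:7][cH:4]2)c1`

`[CH:1]#[N+:3][NH-:7].Brc1ccc([C:8]#[CH:4])cc1>>Brc1ccc(-[c:8]2[cH:1][n:3][nH:7][cH:4]2)cc1`

The pair shown is made of two reactions of a single class: each time, from left to right as drawn, a 1,3-dipolar cycloaddition of a nitrile imine to an alkyne.

Both reactions share one left-hand partner, the nitrile imine `[CH:1]#[N+:3][NH-:7]`, in which C1 is joined to N3 by a triple bond and N3 to N7 by a single bond, with a formal positive charge on N3 and a formal negative charge on N7. The second left-hand partner is an alkyne with a C8-C4 triple bond and a hydrogen on C4: `[CH:4]#[C:8]c1cc(F)cc(F)c1` in the 3,5-difluorophenyl member and `[CH:4]#[C:8]c1ccc(Br)cc1` in the 4-bromophenyl member. The right-hand side is one molecule, `Fc1cc(F)cc(-[c:8]2[cH:1][n:3][nH:7][cH:4]2)c1` in the 3,5-difluorophenyl member and `Brc1ccc(-[c:8]2[cH:1][n:3][nH:7][cH:4]2)cc1` in the 4-bromophenyl member, each with a ring of five atoms: C1, N3, N7, C4 and C8. Two bonds form in each reaction, C1-C8 and N7-C4. No bond breaks as drawn, but the C1-N3 and C8-C4 triple bonds are gone, and both atom pairs are ring neighbours on the right-hand side. The formal charges are gone too. The one group changed is the substituent on C8, which is 3,5-difluorophenyl in one member and 4-bromophenyl in the other. On each side it sits directly on C8, an atom whose bonds change, while its fluorine or bromine atoms stand further off.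

The four reaction energies are electronic energies, computed at B3LYP-D3(BJ)/def2-SVP; lower means further towards the negative; at 1.0 kcal/mol or less apart, two reaction energies are too close to call; the structures of reactants and products were optimised once, in the gas phase, and both media use them; one definition serves both members: right-hand side less left-hand side, taken between the separate, relaxed molecules of the two sides.

Taken in the gas phase, the reaction energy is -110.3 kcal/mol in the 3,5-difluorophenyl member's case and -109.3 kcal/mol in the 4-bromophenyl member's, 1.0 kcal/mol from each other: no lower member is named.

For the reaction energy in a conductor-like polarizable continuum model of acetonitrile the calculation returns -110.2 kcal/mol for the 3,5-difluorophenyl member and -109.1 kcal/mol for the 4-bromophenyl member, so that the 3,5-difluorophenyl member lies 1.1 kcal/mol lower.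

The difference, the 4-bromophenyl member's reaction energy less the 3,5-difluorophenyl member's, is what a formal exchange would cost or give: the 4-bromophenyl member's reaction forwards together with the 3,5-difluorophenyl member's backwards.

Putting the conductor-like model of acetonitrile in place of the gas phase shifts the 3,5-difluorophenyl member's reaction energy by +0.1 kcal/mol and the 4-bromophenyl member's by +0.2 kcal/mol; the difference between the two changes by 0.1 kcal/mol, from +1.0 kcal/mol to +1.1 kcal/mol.

In this class, where 190 pairs of 199 reactions are counted, 0.6 kcal/mol is the median size of a difference's change, 1.4 kcal/mol that of a reaction energy's shift; in eight pairs out of ten the change is 1.3 kcal/mol or less; a lower member can be named in the gas phase in 136 pairs: in the conductor-like model of acetonitrile the same member is lower in 119, the other in none, and the call is too close in 17; this pair is one of the pairs counted for the class.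

Given a further pair from this class, carry the difference in the gas phase over unchanged; eight times out of ten the difference in the conductor-like model of acetonitrile lies within 1.3 kcal/mol of that; of the 136 ranked pairs the ranking survives in 119; single reaction energies are shifted at least twice as much, 1.4 kcal/mol against 0.6 kcal/mol in the median; the 1.3 kcal/mol reflects how the differences scatter, not how accurate the continuum model is.

In this pair the difference changes by 0.1 kcal/mol, within the rule's 1.3 kcal/mol; the call is too close in the gas phase; in the conductor-like model of acetonitrile the lower reaction energy belongs to the 3,5-difluorophenyl member.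

How often such an estimate holds was counted on some computed cases of the class; for further cases it may hold less often.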